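Bonds to make in `C[C:3](C)=[N+:9]=[N-:7].c1coc([C:1]#[N:6])n1>>C[C:3]1(C)[N:9]=[N:7][N:6]=[C:1]1c1ncco1`: C3-C1 and N7-N6. All the atom pairs bonded on the left stay bonded on the right. C3-N9 drops to a single bond, and C1-N6 is drawn triple on the left and double on the right. The carbon of `C[C:3](C)=[N+:9]=[N-:7]` with its two methyl groups ends up joined to the carbon of the cyano group in `[N:6]#[C:1]c1ncco1`, and the terminal nitrogen of one partner ends up joined to the nitrogen of the other. The new ring runs through C3, N9, N7, N6 and C1, so it has five atoms, and the ring on C1 comes along unchanged.

As drawn, from left to right, this step is a 1,3-dipolar cycloaddition of a diazo compound to a cyano group.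

How high is the saddle point between these two ends? How many numbers can honestly be called its barrier, and where does each one land? What happens to them on the same geometries with another method?

Baseline for these notes: the setting, unless another is named: electronic energy, ωB97M-V/def2-TZVP//B3LYP-D3(BJ)/def2-SVP, the gas phase, with a barrier measured from the separated molecules. On that footing the saddle point has a barrier that comes to 9.4 kcal/mol in electronic energy above the separated molecules at ωB97M-V/def2-TZVP//B3LYP-D3(BJ)/def2-SVP in the gas phase.

Now walk through the kinds of energy, one at a time. Zero-point energy comes in next, and the calculation has a barrier that comes to 10.7 kcal/mol in electronic energy with zero-point energy above the separated molecules at ωB97M-V/def2-TZVP//B3LYP-D3(BJ)/def2-SVP in the gas phase. As an enthalpy, the same saddle point carries a barrier that comes to 10.0 kcal/mol in enthalpy above the separated molecules at ωB97M-V/def2-TZVP//B3LYP-D3(BJ)/def2-SVP in the gas phase. Free energy is the next kind, and here the step has a barrier that comes to 23.6 kcal/mol in free energy (harmonic, 1 atm) above the separated molecules at ωB97M-V/def2-TZVP//B3LYP-D3(BJ)/def2-SVP in the gas phase. Then the low modes get their own treatment, which leaves a barrier that comes to 24.1 kcal/mol in free energy (low modes after Grimme, 1 atm) above the separated molecules at ωB97M-V/def2-TZVP//B3LYP-D3(BJ)/def2-SVP in the gas phase.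

For dissolved species, the standard state of a free energy is the reference condition in which each species stands at a fixed concentration.

On that reference, the harmonic treatment gives a barrier that comes to 21.7 kcal/mol in free energy (harmonic, 1 M) above the separated molecules at ωB97M-V/def2-TZVP//B3LYP-D3(BJ)/def2-SVP in the gas phase. The low-mode treatment on the same reference gives a barrier that comes to 22.2 kcal/mol in free energy (low modes after Grimme, 1 M) above the separated molecules at ωB97M-V/def2-TZVP//B3LYP-D3(BJ)/def2-SVP in the gas phase.

I also want this walk as shifts at the level of the geometry, for later lookup. For the zero-point step, going from electronic energy to electronic energy with zero-point energy at B3LYP-D3(BJ)/def2-SVP in the gas phase raises the barrier, counted from the separated molecules, by 1.3 kcal/mol. For enthalpy, going from electronic energy to enthalpy at B3LYP-D3(BJ)/def2-SVP in the gas phase moves the barrier, counted from the separated molecules, by 0.6 kcal/mol: the two values count as about the same. For free energy, going from electronic energy to free energy (harmonic, 1 atm) at B3LYP-D3(BJ)/def2-SVP in the gas phase raises the barrier, counted from the separated molecules, by 14.2 kcal/mol. With the low modes treated apart, going from electronic energy to free energy (low modes after Grimme, 1 atm) at B3LYP-D3(BJ)/def2-SVP in the gas phase raises the barrier, counted from the separated molecules, by 14.7 kcal/mol. On the concentration reference, going from electronic energy to free energy (harmonic, 1 M) at B3LYP-D3(BJ)/def2-SVP in the gas phase raises the barrier, counted from the separated molecules, by 12.3 kcal/mol. With both choices made, going from electronic energy to free energy (low modes after Grimme, 1 M) at B3LYP-D3(BJ)/def2-SVP in the gas phase raises the barrier, counted from the separated molecules, by 12.8 kcal/mol.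

Next, keep the structures fixed and change only the method used for the energy. Side by side, on the geometries optimised at B3LYP-D3(BJ)/def2-SVP, the saddle point's and those of the minima on both sides, the barrier in electronic energy above the separated molecules in the gas phase comes to 6.4 kcal/mol at B3LYP-D3(BJ)/def2-SVP, 12.5 kcal/mol at B3LYP/6-31G(d), 5.3 kcal/mol at PBE0-D3(BJ)/def2-SVP, 9.2 kcal/mol at ωB97X-D/6-311+G(d,p) and 9.4 kcal/mol at ωB97M-V/def2-TZVP. Each of these can also be noted against the geometry's own level. Take the method without dispersion first: going from B3LYP-D3(BJ)/def2-SVP to B3LYP/6-31G(d)//B3LYP-D3(BJ)/def2-SVP, in electronic energy in the gas phase, raises the barrier, counted from the separated molecules, by 6.1 kcal/mol. For the second comparison, going from B3LYP-D3(BJ)/def2-SVP to PBE0-D3(BJ)/def2-SVP//B3LYP-D3(BJ)/def2-SVP, in electronic energy in the gas phase, lowers the barrier, counted from the separated molecules, by 1.1 kcal/mol. For the third, going from B3LYP-D3(BJ)/def2-SVP to ωB97X-D/6-311+G(d,p)//B3LYP-D3(BJ)/def2-SVP, in electronic energy in the gas phase, raises the barrier, counted from the separated molecules, by 2.8 kcal/mol.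

Last question: where does the step lead once the ring in `CC1(C)N=NN=C1c1ncco1` has closed? The step has a -14.5 kcal/mol reaction energy in electronic energy between the minima at the two ends of the path at B3LYP-D3(BJ)/def2-SVP in the gas phase. The step shows a -21.1 kcal/mol reaction energy in electronic energy between the minima at the two ends of the path at ωB97M-V/def2-TZVP//B3LYP-D3(BJ)/def2-SVP in the gas phase.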